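What could the forecaster see? It saw the drawn structures, the bonds that change, the level of theory and the medium. It saw no energy for any point on the path and no geometry for the saddle point between the two ends. The step as drawn is `CO/[C:9](=[CH:8]/[C:3](c1ccccc1)=[CH2:7])[CH3:1]>>CO[C:9](/[CH:8]=[C:3](/c1ccccc1)[CH3:7])=[CH2:1]`.

What can be read off the drawing? On the left, the methyl carbon C1 carries H1 and is joined to C9. C9 bears the methoxy group and is doubly bonded to C8. C8 is singly bonded to C3, and C3 bears the phenyl group and the terminal methylene carbon C7. On the right, the former H1 sits on C7 and C1 is a methylene end. H1-C7 forms and H1-C1 breaks. C1-C9 and C8-C3 rise to double bonds, while C9-C8 and C3-C7 drop to single bonds.

The step drawn here, read from left to right, is a [1,5]-sigmatropic hydrogen shift.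

Three things have to be estimated from the drawing alone: the height of the barrier, the two lengths to H1 at the transition state, and the place of that transition state between the ends. The forecaster reasoned that a strong carbon-hydrogen bond must stretch a long way before the new bond gives energy back. It expected the methoxy group on C9 and the phenyl group on C3 to lower the barrier a little. It assumed that the chain would pay a folding cost to bring C1 and C7 close. From these items the forecaster inferred a single figure for the barrier.

The forecaster reasoned that both sides carry the same kinds of alkene and that the step should be close to thermoneutral. It expected such a hydrogen transfer to pass through a nearly symmetric transition state with H1 roughly midway between C1 and C7. The forecaster thought the phenyl side slightly favoured and expected H1-C1 to be the slightly shorter partial bond. It concluded that the transition state would be central.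

How high is the climb, then? The setting, unless another is named: electronic energy, B3LYP-D3(BJ)/def2-SVP, the gas phase, with a barrier measured from the reactant at its lowest located minimum. Here the calculation returns a barrier that comes to 34.2 kcal/mol above the reactant at its lowest located minimum, in electronic energy at B3LYP-D3(BJ)/def2-SVP in the gas phase. The blind forecast of 35.0 kcal/mol for the barrier in electronic energy above the reactant at its lowest located minimum at B3LYP-D3(BJ)/def2-SVP in the gas phase lies 0.8 kcal/mol over the calculated value and counts as a hit.

How far apart do the two ends lie? Next comes a reaction energy that comes to 0.1 kcal/mol between the reactant and the product, each at its lowest located minimum, in electronic energy at B3LYP-D3(BJ)/def2-SVP in the gas phase.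

Where does H1 stand at the top of the climb? The bond that must break starts with H1-C1 measuring 1.10 Å at the reactant end of the path. The optimised transition state has H1-C1 measuring 1.45 Å at the transition state. The forecast of 1.42 Å for H1-C1 is 0.03 Å shorter than the calculated value and counts as a hit.

On the receiving carbon, the path ends with H1-C7 measuring 1.10 Å at the product end of the path. The transition state has H1-C7 measuring 1.41 Å at the transition state. The forecast of 1.45 Å for H1-C7 is 0.04 Å longer than the calculated value and counts as a hit. Set side by side, H1-C1 at the transition state, 1.45 Å, is longer than H1-C7, 1.41 Å.

Lengths are one measure, and bond orders are another. The bond orders are of Wiberg's kind, in the IAO basis and the charges are IAO charges.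

What of the carbon frame? Around C9 the transition state shows C1-C9 with a bond order of 1.32 at the transition state and C9-C8 with a bond order of 1.38. Toward C7 the frame has C8-C3 with a bond order of 1.40 and C3-C7 with a bond order of 1.32.

Does charge shift among the atoms that trade the hydrogen? The migrating atom appears as H1 with a charge of 0.15 e at the reactant end of the path and as H1 with a charge of 0.16 e at the transition state. The carbon giving it up shows C1 with a charge of -0.40 e at the reactant end of the path and C1 with a charge of -0.39 e at the transition state. The receiving carbon shows C7 with a charge of -0.31 e at the reactant end of the path and C7 with a charge of -0.38 e at the transition state.

What motion crosses the saddle point? The transition state has a single imaginary frequency of 1624i cm-1. How is the stretching divided in that mode? H1-C1 makes up 49% of the stretching of the two forming and breaking bonds in the imaginary mode, and H1-C7 makes up 51% of the stretching of the two forming and breaking bonds in the imaginary mode.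

Does the path pass through any intermediate stage? Along the path the bonds change in one stage, and along the path H1-C1 and H1-C7 change together.

That leaves the place of the transition state between the ends. For the hydrogen itself, the calculation has H1-C1 with a bond order of 0.45 at the transition state and H1-C7 with a bond order of 0.48. H1-C1 stands at 53% of its change in bond order, and H1-C7 stands at 50% of its change in bond order. H1-C1 and H1-C7 are about equally far along at the transition state. The two forming and breaking bonds have made 52% of their change in bond order on average at the transition state. The blind forecast that the transition state would be central holds: the transition state is central.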